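A: Here is the step as drawn: `C1C[C:4]([CH3:5])=[C:2]([C:6](C2OCCO2)=[O:3])C1>>C1C[C:4](=[CH2:5])/[C:2](=[C:6](/C2OCCO2)[OH:3])C1`. On the left, the methyl carbon C5 sits on the ring carbon C4, and C4 is double-bonded to C2. C2 carries the carbonyl carbon C6, with O3 as its oxygen, and C6 also bears a ring with two oxygens in it.

B: What sizes do the rings have?

A: Both rings of the drawn reactant are five-membered: the all-carbon ring and the one with two oxygens.

B: And the atom that moves?

A: H5 stands on C5 on the left and on O3 on the right. So H5-C5 breaks and H5-O3 forms.

B: That leaves the chain between those two ends. What does the drawing demand of it?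

A: C5-C4 rises to a double bond and C4-C2 drops to a single bond. C2-C6 rises to a double bond and C6-O3 drops to a single bond. The right-hand side has a methylene end on C4 and a hydroxyl group on C6.

A: The step drawn here, read from left to right, is a [1,5] sigmatropic shift of hydrogen from a methyl group, cis to the carbonyl group, to the oxygen of an enone or enal, giving a dienol.

B: Where was the saddle point found?

A: The saddle point and the minima on both sides were optimised at B3LYP-D3(BJ)/def2-SVP. Every other level here is a single point on those geometries.

B: Then two questions stay open. How high is the barrier at each level, and how far does the number differ from one level to the next?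

A: What follows is electronic energy at B3LYP-D3(BJ)/def2-SVP in the gas phase, with each barrier counted from the reactant at its lowest located minimum, wherever nothing else is named. Start with the geometry's own level: the calculation gives a barrier of 29.5 kcal/mol in electronic energy above the reactant at its lowest located minimum at B3LYP-D3(BJ)/def2-SVP in the gas phase.

B: And the single points?

A: The first of them comes to a barrier of 30.6 kcal/mol in electronic energy above the reactant at its lowest located minimum at B3LYP-D3(BJ)/def2-TZVP//B3LYP-D3(BJ)/def2-SVP in the gas phase. Next stands a barrier of 31.8 kcal/mol in electronic energy above the reactant at its lowest located minimum at M06-2X/def2-TZVP//B3LYP-D3(BJ)/def2-SVP in the gas phase. Then comes a barrier of 32.4 kcal/mol in electronic energy above the reactant at its lowest located minimum at ωB97M-V/def2-TZVP//B3LYP-D3(BJ)/def2-SVP in the gas phase.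

B: Two levels remain.

A: They carry a barrier of 32.7 kcal/mol in electronic energy above the reactant at its lowest located minimum at ωB97X-D/def2-TZVP//B3LYP-D3(BJ)/def2-SVP in the gas phase and a barrier of 32.9 kcal/mol in electronic energy above the reactant at its lowest located minimum at ωB97X-D/6-311+G(d,p)//B3LYP-D3(BJ)/def2-SVP in the gas phase.

B: Now the other end of the path. What separates the two minima at each level?

A: The geometry's own level has a 10.7 kcal/mol reaction energy in electronic energy between the reactant and the product, each at its lowest located minimum at B3LYP-D3(BJ)/def2-SVP in the gas phase. In the order of the barriers, the single points begin with a 10.7 kcal/mol reaction energy in electronic energy between the reactant and the product, each at its lowest located minimum at B3LYP-D3(BJ)/def2-TZVP//B3LYP-D3(BJ)/def2-SVP in the gas phase and a 9.1 kcal/mol reaction energy in electronic energy between the reactant and the product, each at its lowest located minimum at M06-2X/def2-TZVP//B3LYP-D3(BJ)/def2-SVP in the gas phase. Then comes a 10.7 kcal/mol reaction energy in electronic energy between the reactant and the product, each at its lowest located minimum at ωB97M-V/def2-TZVP//B3LYP-D3(BJ)/def2-SVP in the gas phase. The remaining two are an 11.6 kcal/mol reaction energy in electronic energy between the reactant and the product, each at its lowest located minimum at ωB97X-D/def2-TZVP//B3LYP-D3(BJ)/def2-SVP in the gas phase and an 11.4 kcal/mol reaction energy in electronic energy between the reactant and the product, each at its lowest located minimum at ωB97X-D/6-311+G(d,p)//B3LYP-D3(BJ)/def2-SVP in the gas phase.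

B: Back to the barrier. Counted against the geometry's own level, what is the shift at each of the others?

A: Taking them in the same order, with B3LYP-D3(BJ)/def2-SVP as the reference, B3LYP-D3(BJ)/def2-TZVP//B3LYP-D3(BJ)/def2-SVP gives a barrier, counted from the reactant at its lowest located minimum, that is 1.1 kcal/mol higher, in electronic energy in the gas phase. Next, with B3LYP-D3(BJ)/def2-SVP as the reference, M06-2X/def2-TZVP//B3LYP-D3(BJ)/def2-SVP gives a barrier, counted from the reactant at its lowest located minimum, that is 2.3 kcal/mol higher, in electronic energy in the gas phase.

B: And the remaining three?

A: For the third, with B3LYP-D3(BJ)/def2-SVP as the reference, ωB97M-V/def2-TZVP//B3LYP-D3(BJ)/def2-SVP gives a barrier, counted from the reactant at its lowest located minimum, that is 2.9 kcal/mol higher, in electronic energy in the gas phase. For the fourth, with B3LYP-D3(BJ)/def2-SVP as the reference, ωB97X-D/def2-TZVP//B3LYP-D3(BJ)/def2-SVP gives a barrier, counted from the reactant at its lowest located minimum, that is 3.2 kcal/mol higher, in electronic energy in the gas phase. And for the fifth, with B3LYP-D3(BJ)/def2-SVP as the reference, ωB97X-D/6-311+G(d,p)//B3LYP-D3(BJ)/def2-SVP gives a barrier, counted from the reactant at its lowest located minimum, that is 3.4 kcal/mol higher, in electronic energy in the gas phase.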